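The 3-methoxyphenyl member: `COc1cccc([C-:5]([CH:9]=[CH2:3])[N+:6](C)=[CH2:7])c1>>COc1cccc([C:5]2=[CH:9][CH2:3][CH2:7][N:6]2C)c1`. The trimethylsilyl member: `C[Si](C)(C)[C-:5]([CH:9]=[CH2:3])[N+:6](C)=[CH2:7]>>C[Si](C)(C)[C:5]1=[CH:9][CH2:3][CH2:7][N:6]1C`. The two reactions drawn here belong to one class: read from left to right, each is a 1,5-electrocyclisation of a C-vinyl azomethine ylide.

The two structures differ at a single position: C5 carries a 3-methoxyphenyl group in the 3-methoxyphenyl member and a trimethylsilyl group in the trimethylsilyl member. Each reactant is an open chain of five atoms, C7, N6, C5, C9 and C3. N6 bears a methyl group and a formal positive charge and is double-bonded to the methylene carbon C7. C5 bears the formal negative charge and is joined to N6 and to C9 of the vinyl group, whose terminal carbon is C3. In both reactions the two ends of this chain meet: C7-C3 forms and closes the ring. As drawn, no bond breaks. N6-C7 drops to a single bond, C9-C3 drops to a single bond, and C5-C9 rises to a double bond. The changed group stands on C5, the middle atom of the chain, which is no end of the new bond. It is attached through a ring carbon in the 3-methoxyphenyl member, with the methoxy group meta to C5, and through silicon in the trimethylsilyl member. Each product is a neutral molecule with a five-membered ring containing one nitrogen atom. That nitrogen keeps its methyl group, and the changed group stays on the ring carbon next to it, a carbon of the ring's double bond.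

Gaps of 1.0 kcal/mol or less are left uncalled; the level B3LYP-D3(BJ)/def2-SVP and the gas phase apply to every barrier here; for either member a barrier is the height above the reactant at its lowest located minimum; both kinds of energy are computed on one set of geometries, optimised at B3LYP-D3(BJ)/def2-SVP, with the harmonic frequencies from there; 298.15 K and 1 atm, ideal gas, are the conditions of the free energies. In electronic energy one finds a barrier of 10.7 kcal/mol for the 3-methoxyphenyl member and of 9.2 kcal/mol for the trimethylsilyl member: the two lie 1.5 kcal/mol apart, and the trimethylsilyl member has the lower barrier. In free energy the barrier is 10.3 kcal/mol for the 3-methoxyphenyl member and 8.6 kcal/mol for the trimethylsilyl member; the trimethylsilyl member's is the lower by 1.7 kcal/mol. With the change of the kind of energy the 3-methoxyphenyl member's barrier moves by -0.4 kcal/mol and the trimethylsilyl member's by -0.6 kcal/mol; the gap, the trimethylsilyl member's barrier less the 3-methoxyphenyl member's, goes from -1.5 kcal/mol to -1.7 kcal/mol: a move of 0.2 kcal/mol. Taking the counted pairs of the class together, 123 pairs of 79 reactions, the median size of a barrier's move is 0.3 kcal/mol, that of a gap's move 0.3 kcal/mol; 0.6 kcal/mol or less is the move of eight gaps in ten; 61 of the pairs have a gap that is called in electronic energy: in free energy the order is kept in 58 of these, turned round in none and too close to call in 3; the count takes in this pair too. With a further pair of the class in view, what the gap is in electronic energy serves as the estimate in free energy, and eight of ten stay within 0.6 kcal/mol of that; a single barrier moves no further here than a gap: 0.3 kcal/mol in the median against 0.3 kcal/mol; what is counted is what the change of the kind of energy does to a pair's gap, not the error of the harmonic treatment. For this pair the gap's move is 0.2 kcal/mol: within the 0.6 kcal/mol that covers eight cases of ten; the trimethylsilyl member has the lower barrier in electronic energy and in free energy alike: the order holds.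

How often such an estimate holds was counted on some computed cases of the class; for further cases it may hold less often.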